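`CC(C)/[CH:8]=[S+:5]/[O-:9].COC(=O)[CH:1]=[CH2:7]`

Five atoms make up the ring in which the bonds change: C8, S5 and O9 from the sulfine, and C1 and C7 from the alkene. In the calculation that ring belongs to an endo transition state, with the ester carbonyl group s-cis to the C1-C7 double bond. The reaction as drawn is `CC(C)/[CH:8]=[S+:5]/[O-:9].COC(=O)[CH:1]=[CH2:7]>>COC(=O)[C@@H:1]1[O:9][S:5][C@H:8](C(C)C)[CH2:7]1`. The step drawn here, read from left to right, is a 1,3-dipolar cycloaddition of a sulfine (a thiocarbonyl oxide) to an alkene.

In the sulfine, C8 carries the isopropyl group and one hydrogen and is doubly bonded to S5, which bears the formal positive charge; O9, singly bonded to S5, bears the formal negative charge. In the alkene, C1 carries the methyl ester group and is doubly bonded to C7, a methylene end. Two bonds form: C8-C7 and O9-C1. C8-S5 drops to a single bond. C7-C1 drops to a single bond. S5-O9 is drawn as a single bond on both sides, and the formal charges on S5 and O9 are gone from the drawn product. The product is a five-membered ring that runs C1, O9, S5, C8, C7 and back to C1, so the ester group stands on the ring carbon bonded to O9 and the isopropyl group on the ring carbon bonded to S5. C7 ends as the ring's methylene, bonded to both C1 and C8. Both C1 and C8 are drawn as stereocentres in the product, each with one hydrogen.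

In how many stages does the path run? The path runs in one stage. What follows is electronic energy at B3LYP-D3(BJ)/def2-SVP in the gas phase wherever nothing else is named, with each barrier counted from the complex of the two partners. Bond orders are Wiberg bond orders in the IAO basis.

Look at C8-C7 and O9-C1: 1% into the stretch of the path in which the bonds change, the electronic energy at B3LYP-D3(BJ)/def2-SVP in the gas phase stands at 3.9 kcal/mol above the complex of the two partners; C8-C7 is 2.67 Å long (bond order 0.07), O9-C1 is 2.74 Å long (0.04).

Where does the transition state lie? The transition state lies at 42% of the stretch of the path in which the bonds change; judged by how far the bond changes have come, the transition state is early. How high is the barrier to it? The calculation finds a barrier in electronic energy above the complex of the two partners at B3LYP-D3(BJ)/def2-SVP in the gas phase that comes to 11.7 kcal/mol. Beside that stands a barrier in electronic energy above the complex of the two partners at ωB97M-V/def2-TZVP//B3LYP-D3(BJ)/def2-SVP in the gas phase that comes to 20.0 kcal/mol.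

Do the two new bonds change together or one after the other? Along the path C8-C7 changes before O9-C1.

Return to O9-C1 and C8-C7: 74% into the stretch of the path in which the bonds change, the electronic energy at B3LYP-D3(BJ)/def2-SVP in the gas phase stands at 2.5 kcal/mol below the complex of the two partners; C8-C7 is 1.62 Å long (bond order 0.91), O9-C1 is 1.99 Å long (0.58). At 74% of that stretch the path is not yet at its end: the energy there lies 31.3 kcal/mol above the minimum at the product end of the path. The step carries a -33.8 kcal/mol reaction energy in electronic energy between the minima at the two ends of the path at B3LYP-D3(BJ)/def2-SVP in the gas phase. The def2-SVP basis is too small for the bonds of oxidised sulfur. B3LYP-D3(BJ)/def2-SVP puts this step's reaction energy too low: on the same geometries ωB97M-V/def2-TZVP gives -28.3 kcal/mol.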